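In `C[N+:6](=[CH2:8])[CH-:1]/[CH:10]=[C:9](/c1ccc(Cl)cc1)[CH3:4]>>C[N:6]([CH3:8])/[CH:1]=[CH:10]\[C:9](c1ccc(Cl)cc1)=[CH2:4]`, the carbon that carries the transferred hydrogen H4, C4, is a methyl group on C9, and C9 also bears a para-chlorophenyl ring and a double bond to C10. The carbon that receives H4, C8, is a methylene group held by a double bond to N6. As drawn, from left to right, this step is a [1,6] shift of hydrogen from a methyl group, cis to the dipole on the far carbon of the vinyl group, to the methylene end of a vinyl azomethine ylide, giving an N-methyl-1-aminodiene. The reactant is overall neutral and has two formal charges: N6 is positive and carries a methyl group besides C8 and C1, and C1 is negative, carries one hydrogen and links N6 to C10. The product has no formal charges, with N6 a neutral amine nitrogen and the chain of C1, C10, C9 and C4 a diene. H4-C8 is the new bond on the product side and H4-C4 is the bond gone, with H4 passing from C4 to C8. In the product C8 is a second methyl group on N6, and C4 is a methylene end on C9. N6-C8 drops to a single bond, and C9-C10 drops to a single bond. C10-C1 rises to a double bond, and C4-C9 rises to a double bond. Each reaction energy is taken between the reactant and the product, each at its lowest located minimum; the geometries come from B3LYP-D3(BJ)/def2-SVP and stay the same at both levels; the energies are electronic, in the gas phase. This step's reaction energy is -21.4 kcal/mol at M06-2X/def2-TZVP and -24.0 kcal/mol at ωB97M-V/def2-TZVP: the reaction energy shifts by -2.6 kcal/mol. Over 127 counted steps of this class, the median shift is -1.7 kcal/mol, with eight of ten between -2.6 kcal/mol and -1.0 kcal/mol; this step, one of those counted, lies at the lower end of that span. For a further step in this class, the estimate of the reaction energy at ωB97M-V/def2-TZVP is the value at M06-2X/def2-TZVP less 1.7 kcal/mol, give or take 0.9 kcal/mol (how far that span reaches from its median); such a margin covers the move from one level to the other and says nothing of the error left at the second; in this class the margin exceeds half of the median shift (0.9 kcal/mol against 1.7 kcal/mol): eight of ten counted steps shift the same way, by anything from -2.6 kcal/mol to -1.0 kcal/mol, so the rule gives the direction rather than the size. This step by the rule: -21.4 kcal/mol less 1.7 kcal/mol comes to -23.1 kcal/mol; at ωB97M-V/def2-TZVP the calculation gives -24.0 kcal/mol; the two values lie 0.9 kcal/mol apart, inside the margin; taken over unchanged, the value at M06-2X/def2-TZVP would lie 2.6 kcal/mol from the one at ωB97M-V/def2-TZVP.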